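`Fc1c(F)c(F)c(/[CH:1]=[CH:7]/[CH2:5][O:3][C:8](C(Cl)(Cl)Cl)=[NH:2])c(F)c1F`

Read off the drawing, a pentafluorophenyl ring sits on C1 and a trichloromethyl group on C8 in the labelled reaction `Fc1c(F)c(F)c(/[CH:1]=[CH:7]/[CH2:5][O:3][C:8](C(Cl)(Cl)Cl)=[NH:2])c(F)c1F>>Fc1c(F)c(F)c([C@H:1]([NH:2][C:8](C(Cl)(Cl)Cl)=[O:3])[CH:7]=[CH2:5])c(F)c1F`. The step drawn here, read from left to right, is a [3,3]-sigmatropic rearrangement of an allylic imidate to an amide (the Overman type).

The reactant is an imidate. C8 carries the trichloromethyl group, a double bond to the nitrogen N2, which bears one hydrogen, and a single bond to O3. O3 is joined in turn to the methylene carbon C5, and C5 to C7, the inner carbon of the alkene C1-C7. That alkene is drawn trans, with the ring on C1 and C5 on C7 on opposite sides of the double bond. All five remaining positions of the ring carry fluorine.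

The product is an amide that carries a vinyl group. On the product side N2-C1 is a new bond, and O3-C5 breaks. C8-O3 rises to a double bond and N2-C8 drops to a single bond. C5-C7 rises to a double bond and C1-C7 drops to a single bond. C5, the carbon at which O3-C5 breaks, carries two hydrogens, and it stands as the terminal carbon of the vinyl group in the product. C1, the carbon at which N2-C1 forms, carries one hydrogen and the ring. In the product C1 is bonded to four different groups, namely hydrogen, the ring, N2 and C7, and it is drawn with one configuration.

The geometries come from B3LYP-D3(BJ)/def2-SVP and stay the same at both levels; the comparison is of electronic energies in the gas phase; by reaction energy is meant the difference between the reactant and the product, each at its lowest located minimum. From B3LYP-D3(BJ)/def2-SVP to B3LYP-D3(BJ)/def2-TZVP this step's reaction energy goes from -14.2 kcal/mol to -13.0 kcal/mol: a shift of +1.2 kcal/mol. Over 279 counted steps of this class, the same change of level shifts the reaction energy by +1.6 kcal/mol in the median, by +0.6 kcal/mol to +2.5 kcal/mol in eight of ten; this step, one of those counted, lies inside that span. On a further step of the class, the estimate of the reaction energy at B3LYP-D3(BJ)/def2-TZVP is the value at B3LYP-D3(BJ)/def2-SVP plus 1.6 kcal/mol; the margin is 1.0 kcal/mol, that span's farthest reach from its median; the margin is on the shift between the two levels alone, not on how accurate either level is. Worked on this step, -14.2 kcal/mol plus 1.6 kcal/mol makes -12.6 kcal/mol; the calculation at B3LYP-D3(BJ)/def2-TZVP has -13.0 kcal/mol, a gap of 0.4 kcal/mol, inside the margin.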